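`Cl/[CH:2]=[CH:1]\[CH:4]=[CH2:6].O=C1CC[CH:8]=[C:9]1Br>>O=C1CC[C@@H:8]2[CH2:6][CH:4]=[CH:1][C@@H:2](Cl)[C@:9]12Br`

`Cl/[CH:2]=[CH:1]\[CH:4]=[CH2:6].C[C:9]1=[CH:8]CCC1=O>>C[C@@:9]12C(=O)CC[C@@H:8]1[CH2:6][CH:4]=[CH:1][C@H:2]2Cl`

As drawn, from left to right, either reaction is a Diels-Alder reaction.

One group differs between the two reactions: C9 of the cyclopentenone bears a bromine atom in the bromo member and a methyl group in the methyl member. The rest of the drawings is shared. The diene is a butadiene with a chlorine atom on its terminal carbon C2 and an unsubstituted methylene end at C6; its double bonds are C1-C2 and C6-C4. The dienophile is a five-membered ring ketone whose ring double bond is C8-C9, with C9 attached directly to the carbonyl carbon and C8 carrying a hydrogen. In both members two new bonds form, C6-C8 and C2-C9, and no bond breaks outright. C1-C2, C6-C4 and C8-C9 each drop to a single bond, and C4-C1 rises to a double bond. The changed group sits on a reacting atom: C9 itself takes up the new bond C2-C9. Each product is a bicyclic ketone, with a new six-membered ring of C2, C1, C4, C6, C8 and C9 fused to the five-membered ring through C8-C9. In it, C9 is a quaternary carbon, and the chlorine atom stands on the neighbouring C2.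

For either member a barrier is the height above the separated molecules; no lower barrier is named where the two lie within 1.0 kcal/mol; both levels use one set of geometries, optimised at B3LYP-D3(BJ)/def2-SVP; all barriers here are electronic energies in the gas phase. The members are compared by their endo transition states, and the exo ones are left out. At B3LYP-D3(BJ)/def2-SVP, the bromo member has a barrier of 19.4 kcal/mol and the methyl member one of 21.0 kcal/mol, a gap of 1.6 kcal/mol with the bromo member as the lower. At B3LYP-D3(BJ)/def2-TZVP one finds a barrier of 24.4 kcal/mol for the bromo member and of 26.3 kcal/mol for the methyl member: the two lie 1.9 kcal/mol apart, and the bromo member has the lower barrier. The barriers move by +5.0 kcal/mol for the bromo member and by +5.3 kcal/mol for the methyl member between B3LYP-D3(BJ)/def2-SVP and B3LYP-D3(BJ)/def2-TZVP: the gap (the methyl member's barrier less the bromo member's) goes from +1.6 kcal/mol to +1.9 kcal/mol and so moves by 0.3 kcal/mol. With 3,505 pairs of 3,749 reactions of this class counted, barriers move by 4.1 kcal/mol in the median, gaps by 0.3 kcal/mol, each taken without its sign; in eight of ten pairs the gap moves by 0.7 kcal/mol at most; the order that is called at B3LYP-D3(BJ)/def2-SVP, in 2,051 pairs, stands at B3LYP-D3(BJ)/def2-TZVP in 1,809, is turned round in 2 and is too close to call in 240; this pair is one of those counted. With a further pair of the class in view, take the gap at B3LYP-D3(BJ)/def2-SVP as the estimate of the gap at B3LYP-D3(BJ)/def2-TZVP, usually to within 0.7 kcal/mol; the barriers themselves move at least twice as far: 4.1 kcal/mol in the median against 0.3 kcal/mol; these numbers are on the change of level alone, not on how true either level is. The gap of this pair moves by 0.3 kcal/mol, which lies within the 0.7 kcal/mol that covers eight cases of ten; the bromo member has the lower barrier at B3LYP-D3(BJ)/def2-SVP and at B3LYP-D3(BJ)/def2-TZVP alike: the order holds.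

How often such an estimate holds was counted on some computed cases of the class; for further cases it may hold less often.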